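I start with the drawing: `C[C@@]1(C(F)(F)F)C[C@H:2]2[C:8](=O)[O:1][C@@H:7]1[CH:9]=[CH:3]2>>O=[C:8]=[O:1].C[C@@]1(C(F)(F)F)C[CH:2]=[CH:3][CH:9]=[CH:7]1`. C7 carries the ring oxygen O1 and sits next to the carbon with the methyl group and the trifluoromethyl group. C2 carries the carbonyl carbon C8 and sits next to a methylene carbon. C3 and C9 form the double bond that bridges C2 and C7. O1 and C8 belong to the ester bridge.

Two bonds must break: C2-C8 and C7-O1. C2-C3 rises to a double bond. C9-C7 rises to a double bond. C3-C9 drops to a single bond. O1-C8 rises to a double bond. In the drawn product a six-membered carbon ring remains, with the methyl and trifluoromethyl groups on one carbon.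

As drawn, from left to right, this step is a retro-Diels-Alder loss of carbon dioxide from the bicyclic adduct of a 2-pyrone and an alkene.

The saddle point and the minima on both sides were optimised at B3LYP-D3(BJ)/def2-SVP. Every other level I use here is a single point on those geometries. How high is the barrier at the level of the geometry? How far does that number differ at the other levels? What does the reaction energy come to at each?

I fix the setting now. The setting, unless another is named: electronic energy, B3LYP-D3(BJ)/def2-SVP, the gas phase; a barrier is measured from the reactant at its lowest located minimum. For this loss of carbon dioxide the calculation gives a barrier of 32.4 kcal/mol above the reactant at its lowest located minimum, in electronic energy at B3LYP-D3(BJ)/def2-SVP in the gas phase. The step as a whole has a reaction energy between the separate, relaxed molecules of the two sides, in electronic energy at B3LYP-D3(BJ)/def2-SVP in the gas phase that comes to -5.4 kcal/mol.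

Now I change the basis set alone and take B3LYP-D3(BJ)/6-31G(d). The single point there yields a barrier of 31.6 kcal/mol above the reactant at its lowest located minimum, in electronic energy at B3LYP-D3(BJ)/6-31G(d)//B3LYP-D3(BJ)/def2-SVP in the gas phase. For the two sides I note a reaction energy between the separate, relaxed molecules of the two sides, in electronic energy at B3LYP-D3(BJ)/6-31G(d)//B3LYP-D3(BJ)/def2-SVP in the gas phase that comes to -3.8 kcal/mol. Set against B3LYP-D3(BJ)/def2-SVP, B3LYP-D3(BJ)/6-31G(d)//B3LYP-D3(BJ)/def2-SVP moves the barrier, counted from the reactant at its lowest located minimum, by 0.8 kcal/mol, which counts as about the same, both in electronic energy in the gas phase.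

Next I change functional and basis set and take ωB97X-D/6-311+G(d,p). This single point puts the saddle point at a barrier of 36.6 kcal/mol above the reactant at its lowest located minimum, in electronic energy at ωB97X-D/6-311+G(d,p)//B3LYP-D3(BJ)/def2-SVP in the gas phase. The two sides come out with a reaction energy between the separate, relaxed molecules of the two sides, in electronic energy at ωB97X-D/6-311+G(d,p)//B3LYP-D3(BJ)/def2-SVP in the gas phase that comes to -7.4 kcal/mol. Set against B3LYP-D3(BJ)/def2-SVP, ωB97X-D/6-311+G(d,p)//B3LYP-D3(BJ)/def2-SVP raises the barrier, counted from the reactant at its lowest located minimum, by 4.2 kcal/mol, both in electronic energy in the gas phase.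

One level remains: ωB97M-V/def2-TZVP. Here I write down a barrier of 39.3 kcal/mol above the reactant at its lowest located minimum, in electronic energy at ωB97M-V/def2-TZVP//B3LYP-D3(BJ)/def2-SVP in the gas phase. The step then has a reaction energy between the separate, relaxed molecules of the two sides, in electronic energy at ωB97M-V/def2-TZVP//B3LYP-D3(BJ)/def2-SVP in the gas phase that comes to -4.3 kcal/mol. Set against B3LYP-D3(BJ)/def2-SVP, ωB97M-V/def2-TZVP//B3LYP-D3(BJ)/def2-SVP raises the barrier, counted from the reactant at its lowest located minimum, by 6.9 kcal/mol, both in electronic energy in the gas phase.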